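`C=[CH:4][N:9](C)C.[H]/[N:6]=[CH:1]/N`

Which bonds have to be made and broken among C1, C4, N6 and N9? Read the reaction as drawn, from left to right: `C=[CH:4][N:9](C)C.[H]/[N:6]=[CH:1]/N>>C=[CH:4][NH:6][C@H:1](N)[N:9](C)C`. The class of this step gathers steps that start from two molecules, drawn from a public data set and recomputed at one level, in each of which, as here, two carbon-nitrogen bonds form, a carbon-nitrogen bond breaks and a carbon-nitrogen double bond becomes a single bond. In the steps of one class the same bonds change and the same ones share an atom; the members have at most 10 non-hydrogen atoms.

What are you looking at on the left? One molecule is a tertiary amine: N9 bears two methyl groups and is joined to C4, and C4 bears a hydrogen and is doubly bonded to a methylene end. The partner is formamidine: C1 bears a hydrogen and an amino group and is doubly bonded to N6, and N6 bears a hydrogen. Now go through the bonds atom by atom. What happens at N9? N9-C4 breaks and N9-C1 forms. What happens at C4? C4-N6 forms, and C1-N6 drops to a single bond. At the saddle point you count C1, N6, C4 and N9 as a ring of four atoms. What is new in the product, `C=[CH:4][NH:6][C@H:1](N)[N:9](C)C`? C1 is now a stereocentre, with a hydrogen, the amino group, N6 and N9 around it, and N6 bears a hydrogen, C1 and the vinyl group through C4.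

Both barriers count from the separated molecules, at B3LYP-D3(BJ)/def2-SVP in the gas phase, with geometries and harmonic frequencies of that level; in this class two molecules meet at the saddle point. The energy that vibrations keep at absolute zero, the zero-point energy, differs between starting point and saddle point: that difference is added to the electronic barrier. For this step the calculation gives 58.9 kcal/mol in electronic energy and 60.0 kcal/mol with zero-point energy: its correction is +1.1 kcal/mol. 102 steps of the class are counted: their median correction is +1.2 kcal/mol, and four of five run from +0.1 kcal/mol to +1.9 kcal/mol; this step's correction lies inside that range. On a further step of the class add 1.2 kcal/mol to the electronic barrier and keep a margin of 1.1 kcal/mol: that held in at least four of five counted steps. Applied here the rule yields 60.1 kcal/mol, the calculation 60.0 kcal/mol; that leaves 0.1 kcal/mol, which is inside the margin.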